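Study notes for myself on one step: `COC(=O)C[N+:9](=[CH2:3])[O-:6].O=C(C(F)(F)F)[CH:7]=[CH2:1]>>COC(=O)C[N:9]1[CH2:3][C@H:7](C(=O)C(F)(F)F)[CH2:1][O:6]1`.

The forecaster pictured the nitrone as a three-atom dipole that should add across the terminal double bond of the vinyl ketone. It reasoned that the trifluoromethyl ketone should strongly lower the empty orbital of the alkene conjugated with it. It also reasoned that the terminal carbon C1 would be the most electrophilic site.

The step drawn here, read from left to right, is a 1,3-dipolar cycloaddition of a nitrone to an alkene. Partner A is `[CH2:3]=[N+:9]([O-:6])CC(=O)OC`, which bears C3, O6 and N9, and partner B is `[CH2:1]=[CH:7]C(=O)C(F)(F)F`, which bears C1 and C7.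

Reading the drawing first. In partner A, N9 stands between C3 and O6 and also carries a chain that ends in a methyl ester. N9 has the formal positive charge and O6 the formal negative one. In partner B, C7 bears the trifluoroacetyl group and C1 is the bare methylene end. Two bonds form, C3-C7 and O6-C1. C3-N9 drops to a single bond, and C7-C1 drops to a single bond. The new ring runs from N9 through C3, C7, C1 and O6 back to N9. The drawn product is a five-membered ring with nitrogen and oxygen as neighbours. The trifluoroacetyl group stays on its carbon, so that ring carbon is bonded to C3 on one side and to the methylene carbon C1 on the other.

Three things to carry forward: how high the barrier is, how long the two new bonds are at the saddle point, and where the saddle point sits on the path.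

The forecaster assumed the nitrone would be the electron-rich partner. It judged that the oxygen end should carry the larger share of the filled orbital. It reasoned that the pairing of O6 with C1 should therefore dominate. The forecaster thought that C7 would be less electrophilic and shielded by the acyl group. It expected O6-C1 to be considerably shorter than C3-C7 at the transition state, with both still long relative to the product. The forecaster argued that the strong activation of the alkene and the unsubstituted C3 end should make the barrier low. It inferred that a low barrier on an exothermic ring formation should place the saddle point early.

Now the calculation. What follows is electronic energy at ωB97M-V/def2-TZVP on geometries from B3LYP-D3(BJ)/def2-SVP in the gas phase wherever nothing else is named, with each barrier counted from the separated molecules. For the two ends of the step it has a reaction energy of -35.2 kcal/mol in electronic energy between the separate, relaxed molecules of the two sides at ωB97M-V/def2-TZVP//B3LYP-D3(BJ)/def2-SVP in the gas phase. The way up to the saddle point is a barrier in electronic energy above the separated molecules at ωB97M-V/def2-TZVP//B3LYP-D3(BJ)/def2-SVP in the gas phase that comes to 2.5 kcal/mol. The blind forecast of 9.0 kcal/mol for the barrier in electronic energy above the separated molecules at ωB97M-V/def2-TZVP//B3LYP-D3(BJ)/def2-SVP in the gas phase was 6.5 kcal/mol too high.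

Next, the cost of bending each partner into its saddle-point geometry: the electronic distortion energy of partner A at B3LYP-D3(BJ)/def2-SVP in the gas phase, 11.4 kcal/mol, is larger than that of partner B, 9.6 kcal/mol. Against that stands an electronic interaction energy of -23.5 kcal/mol between the two distorted partners at the transition state at B3LYP-D3(BJ)/def2-SVP in the gas phase.

On to the geometry. The saddle point here is the exo one, in which the trifluoroacetyl carbonyl group is s-cis to the reacting double bond beside it, and it has a single imaginary frequency of 336i cm-1. Of the stretching of the two forming bonds in the imaginary mode, C3-C7 makes up 50%. Along the path the bonds change in one stage. The optimised structure has C3-C7 measuring 2.38 Å at the transition state. The forecast of 2.35 Å for C3-C7 was 0.03 Å too short, which counts as a hit. The other new bond appears with O6-C1 measuring 1.89 Å. The forecast of 2.05 Å for O6-C1 was 0.16 Å too long. The finished ring has C3-C7 measuring 1.57 Å at the product end of the path and O6-C1 measuring 1.44 Å.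

Then the bonding. The bond orders are of Wiberg's kind, in the IAO basis and the charges are IAO charges, at B3LYP-D3(BJ)/def2-SVP. The saddle point carries a C3-C7 bond order of 0.27 at the transition state and an O6-C1 bond order of 0.49. Among the bonds of the old framework there stand a C3-N9 bond order of 1.46, a C7-C1 bond order of 1.38 and an N9-O6 bond order of 1.15.

The frontier orbitals come next: the gap from the HOMO of partner A to the LUMO of partner B at B3LYP-D3(BJ)/def2-SVP, 3.4 eV, is smaller than the gap from the HOMO of partner B to the LUMO of partner A at B3LYP-D3(BJ)/def2-SVP, 7.2 eV. On the charge side, partner A has given up 0.16 e of charge at the transition state, and partner B has taken up 0.16 e of charge at the transition state.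

Last question: where on the path does this saddle point sit? C3-C7 stands at 27% of its change in bond order at the transition state, and O6-C1 stands at 47% of its change in bond order. The two forming bonds have made 37% of their change in bond order on average. The blind forecast that the transition state would be early holds: the transition state is early.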